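Amino groups sit on two neighbouring ring carbons of the reactant in `C=C(C)[C:8]1([NH2:1])[CH2:9][CH:2]1N>>C=C(C)[C:8](=[CH2:9])[CH:2](N)[NH2:1]`, and an isopropenyl group shares one of those carbons. A carbon-nitrogen bond forms, a carbon-carbon bond breaks, a carbon-nitrogen bond breaks and a carbon-carbon single bond becomes a double bond: this pattern the step shares with the other members of its class, steps that start from one molecule, all from two public data sets, all recomputed alike. Of a structure only the changing bonds, and which of them have an atom in common, decide on membership; 10 non-hydrogen atoms is the largest member's size. The reactant `C=C(C)[C:8]1([NH2:1])[CH2:9][CH:2]1N` is a cyclopropane whose ring is made up of C8, C9 and C2. C8 bears the amino nitrogen N1 and the isopropenyl group, whose carbon-carbon double bond has a methyl group on its inner carbon. C2 bears the second amino group and one hydrogen, and C9 is the ring's methylene carbon, with two hydrogens and no other substituent. The nitrogen N1 passes from one ring carbon to its neighbour: the C8-N1 bond breaks and the new C2-N1 bond forms. The ring opens as C2-C9 breaks, and C8-C9 rises to a double bond. The product `C=C(C)[C:8](=[CH2:9])[CH:2](N)[NH2:1]` is an open-chain diene, with two carbon-carbon double bonds joined through the single bond from C8 to the isopropenyl carbon; C9 is now a methylene end on C8, and C2 bears two amino groups and one hydrogen. On geometries from B3LYP-D3(BJ)/def2-SVP throughout: electronic energies in the gas phase, with barriers from the minimum at the reactant end of the path. This step's barrier is 66.9 kcal/mol at B3LYP-D3(BJ)/def2-SVP and 70.0 kcal/mol at ωB97M-V/def2-TZVP: it moves by +3.1 kcal/mol. That move has a median of +3.8 kcal/mol in its class (419 steps computed alike) and runs from +0.7 kcal/mol to +7.7 kcal/mol in eight of ten: this step lies inside that span. Here the allowance outweighs the class's median move, +3.8 kcal/mol; take the barrier at B3LYP-D3(BJ)/def2-SVP of a next step computed alike and add the median of its class; the barrier at ωB97M-V/def2-TZVP should lie within 3.9 kcal/mol of that: of the steps counted, eight of ten or more bear that out. Left as it stands, this step's 66.9 kcal/mol at B3LYP-D3(BJ)/def2-SVP lies 3.1 kcal/mol from its barrier at ωB97M-V/def2-TZVP; the sum with the median, 70.7 kcal/mol, is 0.7 kcal/mol off, within the allowance. This step is one of the 419 steps counted.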